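A student asks: when `O=[N+]([O-])c1cccc(/[CH:7]=[S+:8]/[O-:5])c1` meets `[CH:3]#[C:2]C(F)(F)F`, which end of the sulfur compound bonds to which carbon of the alkyne?

Let us start with what the drawings show. In the sulfur compound, C7 carries one hydrogen and a benzene ring, and that ring has a nitro group in the meta position to C7. C7 is double-bonded to S8, which bears a formal positive charge, and S8 is joined to O5, which bears a formal negative charge. The three atoms make a chain with a carbon at one end and an oxygen at the other. These two ends, C7 and O5, are the atoms that take up new bonds. In the alkyne, the triple bond joins C2 and C3. C2 bears the trifluoromethyl group, and C3 carries only a hydrogen. The two alkyne carbons are plainly different, and that difference creates a fork.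

Each end of the chain has to find one alkyne carbon, and there are two ways to pair them. One pairing runs `O=[N+]([O-])c1cccc(/[CH:7]=[S+:8]/[O-:5])c1.FC(F)(F)[C:2]#[CH:3]>>O=[N+]([O-])c1cccc([C@@H:7]2[S:8][O:5][CH:3]=[C:2]2C(F)(F)F)c1`. In it C7-C2 and O5-C3 form, and the trifluoromethyl group ends up on the ring carbon bound to C7. Its name is the substituted carbon at carbon path: the alkyne carbon with the substituent goes to C7. The other pairing runs `O=[N+]([O-])c1cccc(/[CH:7]=[S+:8]/[O-:5])c1.FC(F)(F)[C:2]#[CH:3]>>O=[N+]([O-])c1cccc([C@H:7]2[S:8][O:5][C:2](C(F)(F)F)=[CH:3]2)c1`. Here C7-C3 and O5-C2 form, and the trifluoromethyl group stands on the ring carbon bound to O5. Its name is the substituted carbon at oxygen path. Each product is a five-membered ring of one sulfur, one oxygen and three carbons, with a double bond between the old alkyne carbons.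

What might the structures alone lead one to look for? One would expect the two ends of the chain to behave differently. The forecaster reasoned, probably mistakenly, that C7 would be the nucleophilic end of the chain, a role that in such a compound usually falls to the oxygen. The forecaster mistakenly thought that the aryl group and the sulfur lone pair would push density onto C7; a nitrophenyl ring in fact withdraws density. O5 was thought to be the harder and more weakly bonding end. The forecaster reasoned that the trifluoromethyl group would pull density out of the triple bond. C3 should then be the carbon most willing to accept a nucleophile, because a negative charge developing on C2 would be stabilised by the fluorinated group next to it. On the forecaster's view of C7, the best electronic match would thus be C7 to C3 and O5 to C2. The forecaster argued that the other pairing would also put the two large groups on neighbouring ring positions. The forecaster expected that the substituted carbon at oxygen path would have the lower barrier, and the forecaster guessed a definite size for the gap.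

The level is ωB97M-V/def2-TZVP//B3LYP-D3(BJ)/def2-SVP in the gas phase and the energies are given in electronic energy, unless something else is named; a barrier is counted from the separated molecules. On the order of the two paths, the blind forecast that the substituted carbon at oxygen path would have the lower barrier does not hold: the barrier in electronic energy above the separated molecules at ωB97M-V/def2-TZVP//B3LYP-D3(BJ)/def2-SVP in the gas phase on the substituted carbon at carbon path, 14.6 kcal/mol, is lower than that on the substituted carbon at oxygen path, 17.5 kcal/mol. The blind forecast of 3.0 kcal/mol for the gap by which the substituted carbon at oxygen path would lie below the other, both barriers taken in electronic energy above the separated molecules at ωB97M-V/def2-TZVP//B3LYP-D3(BJ)/def2-SVP in the gas phase, came out 5.9 kcal/mol too large. With both barriers in view, the barrier in electronic energy above the separated molecules at ωB97M-V/def2-TZVP//B3LYP-D3(BJ)/def2-SVP in the gas phase of the substituted carbon at carbon path lies 2.9 kcal/mol below that of the substituted carbon at oxygen path. For the pair as a whole, the substituted carbon at carbon path is favoured over the substituted carbon at oxygen path, of the paths computed.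

What do the two transition states look like? In each path the reacting atoms form a ring of five atoms: C7, S8, O5 and the two alkyne carbons. Take the substituted carbon at carbon path. Its saddle point shows lengths of 2.33 Å for C7-C2 and 2.03 Å for O5-C3 at the transition state of the substituted carbon at carbon path. To say how far a bond has come, one needs a measure: bond orders are Wiberg bond orders in the IAO basis, at B3LYP-D3(BJ)/def2-SVP. On that measure, at the transition state of the substituted carbon at carbon path, O5-C3 and C7-C2 are about equally far along. Now turn to the substituted carbon at oxygen path, whose saddle point has lengths of 2.24 Å for C7-C3 and 2.11 Å for O5-C2 at the transition state of the substituted carbon at oxygen path. Along the reaction coordinate, the transition state is early in both paths. And how far have the forming bonds come overall? The two paths are about the same in the mean share of their change in bond order that the two forming bonds have made and the synchronicity, all at the transition state.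

Two differences remain to set side by side. The two products carry the trifluoromethyl group on different ring carbons. For the energies of the full reaction, the reaction energy in electronic energy between the separate, relaxed molecules of the two sides at ωB97M-V/def2-TZVP//B3LYP-D3(BJ)/def2-SVP in the gas phase on the substituted carbon at oxygen path, -56.9 kcal/mol, is higher than that on the substituted carbon at carbon path, -60.2 kcal/mol. One last pair of numbers comes from the geometry calculations: the barrier in electronic energy above the separated molecules at B3LYP-D3(BJ)/def2-SVP in the gas phase on the substituted carbon at carbon path, 4.5 kcal/mol, is lower than that on the substituted carbon at oxygen path, 8.7 kcal/mol.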